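Good morning; here is the step we will reason through from the drawing alone: `Clc1ccccc1[N:5]=[N+:8]=[N-:4].N#CC[CH:3]=[CH2:6]>>N#CC[C@@H:3]1[N:4]=[N:8][N:5](c2ccccc2Cl)[CH2:6]1`. The forecaster thought the alkene essentially unactivated, and it reasoned that a cyano group one methylene removed from the double bond should exert a mild inductive pull at most.

The step drawn here, read from left to right, is a 1,3-dipolar cycloaddition of an azide to an alkene. Partner A is `[N-:4]=[N+:8]=[N:5]c1ccccc1Cl`, which bears N4, N5 and N8, and partner B is `[CH2:6]=[CH:3]CC#N`, which bears C3 and C6. What can you read off the drawing? N4 is the terminal nitrogen of the azide, and N5 carries the chlorinated aryl ring. C6 is the methylene end of the alkene, and C3 bears the cyanomethyl arm. Two bonds form, N5-C6 and N4-C3, and the product holds a ring of five atoms: C3, N4, N8, N5 and C6.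

What did the forecaster make of the barrier? It expected no strong electronic bias to lower it. The forecaster reasoned that the cost of bringing the two partners together should weigh on the step. It guessed a definite height for the barrier above their complex.

And the geometry? The forecaster expected both bonds to form in one concerted event, but unevenly. It reasoned that C3 should carry incipient radical or cationic character, stabilised by the adjacent methylene. It guessed that N4-C3 should be the longer of the two distances, and that N5-C6 should be the more advanced. Both distances should stay beyond the bond lengths of the finished ring. The forecaster judged the transition state central from the exothermicity it expected for closing the ring.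

Now open the calculation, and begin at the saddle point with the bond at the methylene end. The optimised structure has N5-C6 measuring 2.11 Å at the transition state. The forecast of 2.15 Å for N5-C6 came out 0.04 Å too long, which counts as a hit. Now to C3, where the calculation shows N4-C3 measuring 2.11 Å. The forecast of 2.30 Å for N4-C3 came out 0.19 Å too long.

How far must these contacts still travel? The finished ring has N5-C6 measuring 1.46 Å at the product end of the path and N4-C3 measuring 1.49 Å.

Lengths give you one yardstick, and here is a second: by bond order is meant the Wiberg bond order in the IAO basis, by charge the IAO charge, at B3LYP-D3(BJ)/def2-SVP. How much of each new bond exists at the saddle point? The bond order of N5-C6 at the transition state, 0.35, and that of N4-C3, 0.38, are about the same. Set each against its destination: N5-C6 has covered 36% of the way to its product bond order at the transition state, and N4-C3 has covered 39% of the way to its product bond order. On average the two forming bonds stand at 38% of their change in bond order. The blind forecast that the transition state would be central does not hold: the saddle point is early.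

What about the bonds inside the partners? At the saddle point you find a C6-C3 bond order of 1.53 at the transition state, an N5-N8 bond order of 1.39 and an N4-N8 bond order of 2.08.

Which way has charge moved between the partners? Partner B has given up 0.04 e of charge at the transition state, and partner A has taken up 0.04 e of charge at the transition state. Now take the atoms at one new bond. N5 starts with -0.25 e on N5 at the reactant end of the path, and the saddle point shows -0.17 e on N5 at the transition state. C6 starts with -0.29 e on C6 at the reactant end of the path, and the saddle point shows -0.25 e on C6 at the transition state.

The frontier orbitals of the partners come next. Partner A has the HOMO of partner A at -6.4 eV at B3LYP-D3(BJ)/def2-SVP and the LUMO of partner A at -1.3 eV at B3LYP-D3(BJ)/def2-SVP. Partner B has the HOMO of partner B at -7.7 eV at B3LYP-D3(BJ)/def2-SVP and the LUMO of partner B at -0.2 eV at B3LYP-D3(BJ)/def2-SVP. Which pairing sits closer? The gap from the HOMO of partner B to the LUMO of partner A at B3LYP-D3(BJ)/def2-SVP, 6.5 eV, is larger than the gap from the HOMO of partner A to the LUMO of partner B at B3LYP-D3(BJ)/def2-SVP, 6.2 eV.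

We come to the energy now. Unless something else is named, an energy here is a free energy (harmonic, 1 atm) at ωB97M-V/def2-TZVP on geometries from B3LYP-D3(BJ)/def2-SVP in the gas phase and a barrier is counted from the complex of the two partners. What does it take to bring the partners into the saddle-point shape? The 21.3 kcal/mol of electronic energy to distort partner A, the 7.8 kcal/mol of electronic energy to distort partner B and the electronic interaction energy of -17.9 kcal/mol between them add up to the barrier of 11.2 kcal/mol in electronic energy above the separated molecules at B3LYP-D3(BJ)/def2-SVP in the gas phase. What does closing the ring deliver? The calculation arrives at a -16.3 kcal/mol reaction energy between the minima at the two ends of the path, in free energy (harmonic, 1 atm) at ωB97M-V/def2-TZVP//B3LYP-D3(BJ)/def2-SVP in the gas phase.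

And how high is the climb from the complex? The path has to clear a 26.8 kcal/mol barrier above the complex of the two partners, in free energy (harmonic, 1 atm) at ωB97M-V/def2-TZVP//B3LYP-D3(BJ)/def2-SVP in the gas phase. The blind forecast of 26.0 kcal/mol for the barrier in free energy (harmonic, 1 atm) above the complex of the two partners at ωB97M-V/def2-TZVP//B3LYP-D3(BJ)/def2-SVP in the gas phase came out 0.8 kcal/mol too low, which counts as a hit.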